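Two molecules meet in this step: `Clc1ccc([N:1]=[N+:7]=[N-:8])cc1.c1csc([C:2]#[CH:3])c1>>Clc1ccc(-[n:1]2[n:7][n:8][c:2](-c3cccs3)[cH:3]2)cc1`. On N1, at one end of the azide chain, sits a benzene ring that carries a chlorine atom in the para position. N7, in the middle of the chain, carries a formal positive charge, and N8, at the other end, carries a formal negative charge and no substituent. In the alkyne, C2 bears a thiophene ring and C3 bears a hydrogen atom.

As drawn, from left to right, this step is a 1,3-dipolar cycloaddition of an azide to an alkyne.

Which bonds must form? The drawing names two, N1-C3 and N8-C2. The product holds a five-membered ring of three nitrogen atoms and two carbon atoms, with the chlorinated benzene ring on N1 and the thiophene ring on C2.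

The saddle point and the minima on both sides were optimised at B3LYP-D3(BJ)/def2-SVP, and every other level is a single point on those geometries. How high is the barrier at the geometry's own level? What do the other levels give on the same structures? And how far does each stand from the first value?

The level is B3LYP-D3(BJ)/def2-SVP in the gas phase, the energies are given in electronic energy and a barrier is counted from the separated molecules, unless something else is named. For the saddle point of this step, the calculation finds a 14.0 kcal/mol barrier at B3LYP-D3(BJ)/def2-SVP in the gas phase, in electronic energy, above the separated molecules.

Now the single points. The first of them yields a 19.9 kcal/mol barrier at M06-2X/6-311+G(d,p)//B3LYP-D3(BJ)/def2-SVP in the gas phase, in electronic energy, above the separated molecules. The second yields a 22.5 kcal/mol barrier at M06-2X/def2-TZVP//B3LYP-D3(BJ)/def2-SVP in the gas phase, in electronic energy, above the separated molecules.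

What separates the two ends of the step? The optimised structures have a -70.8 kcal/mol reaction energy at B3LYP-D3(BJ)/def2-SVP in the gas phase, in electronic energy, between the separate, relaxed molecules of the two sides. The first single point on them yields a -70.5 kcal/mol reaction energy at M06-2X/6-311+G(d,p)//B3LYP-D3(BJ)/def2-SVP in the gas phase, in electronic energy, between the separate, relaxed molecules of the two sides. The second yields a -68.1 kcal/mol reaction energy at M06-2X/def2-TZVP//B3LYP-D3(BJ)/def2-SVP in the gas phase, in electronic energy, between the separate, relaxed molecules of the two sides.

That leaves the distance between the barriers, taken in the same order of levels. For the first single point, in electronic energy in the gas phase, the change from B3LYP-D3(BJ)/def2-SVP to M06-2X/6-311+G(d,p)//B3LYP-D3(BJ)/def2-SVP raises the barrier, counted from the separated molecules, by 5.9 kcal/mol. For the second, in electronic energy in the gas phase, the change from B3LYP-D3(BJ)/def2-SVP to M06-2X/def2-TZVP//B3LYP-D3(BJ)/def2-SVP raises the barrier, counted from the separated molecules, by 8.5 kcal/mol.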